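The structures as drawn, `CC[C:8]#[N+:3][N-:1]C.COC[N:6]=[CH2:5]>>CC[C:8]1=[N:3][N:1](C)[CH2:5][N:6]1COC`, put an ethyl group on C8 and a methyl group on N1, with N3 between those two atoms. C8 and N3 are joined by a triple bond, N3 carries a formal positive charge and N1 a formal negative charge. In the other molecule, N6 bears a methoxymethyl group and is doubly bonded to C5, a methylene end with two hydrogens and no other group.

The step drawn here, read from left to right, is a 1,3-dipolar cycloaddition of a nitrile imine to an imine. Partner A is `CC[C:8]#[N+:3][N-:1]C`, which bears N1, N3 and C8, and partner B is `[CH2:5]=[N:6]COC`, which bears C5 and N6.

Which bonds have to change? Two bonds form, C8-N6 and N1-C5, and the product holds a ring of five atoms: C8, N3, N1, C5 and N6. N6-C5 drops to a single bond, and C8-N3 is drawn triple on the left and double on the right. The ethyl, methyl and methoxymethyl groups stay on the atoms that carry them on the left. That leaves the course of the path open: do both new bonds grow along one stage, or does one close and leave the other for a second stage?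

Charges are IAO charges and bond orders are Wiberg bond orders in the IAO basis, at B3LYP-D3(BJ)/def2-SVP. On the computed path, the path has a single stage. Of the two new bonds, the calculation finds that along the path N1-C5 and C8-N6 change together.

How long are these bonds at the transition state, and how far have they come? The optimised structure has 2.27 Å for C8-N6 and 2.25 Å for N1-C5 at the transition state. In bond order, the bond order of C8-N6 at the transition state, 0.23, and that of N1-C5, 0.27, are about the same. Of the bonds already present in the reactants, this structure has C8-N3 with a bond order of 2.15 at the transition state, N6-C5 with a bond order of 1.70 and N3-N1 with a bond order of 1.34. Where does that place the structure along the path? The two forming bonds have made 23% of their change in bond order on average, and the transition state is early.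

Which partner gives electrons as the new bonds start? At this point, partner A has given up 0.08 e of charge at the transition state, and partner B has taken up 0.08 e of charge at the transition state. On the orbital side, the gap from the HOMO of partner A to the LUMO of partner B at B3LYP-D3(BJ)/def2-SVP, 5.1 eV, is smaller than the gap from the HOMO of partner B to the LUMO of partner A at B3LYP-D3(BJ)/def2-SVP, 6.7 eV.

How high is the climb to this structure? The level is ωB97X-D/def2-TZVP//B3LYP-D3(BJ)/def2-SVP in the gas phase and the energies are given in electronic energy, unless something else is named; a barrier is counted from the separated molecules. The calculation gives a 4.7 kcal/mol barrier in electronic energy above the separated molecules at ωB97X-D/def2-TZVP//B3LYP-D3(BJ)/def2-SVP in the gas phase.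

And where does the step end? The closed ring stands at a -67.8 kcal/mol reaction energy in electronic energy between the separate, relaxed molecules of the two sides at ωB97X-D/def2-TZVP//B3LYP-D3(BJ)/def2-SVP in the gas phase.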